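Look at the drawn structures, and start with what sits on the reacting atoms. In `O=[C:1]=[CH:6]Br`, C6 carries a bromine and a hydrogen and is doubly bonded to C1, which is doubly bonded to an oxygen. In `[O:5]=[CH:4]CC(F)F`, C4 carries a hydrogen and a difluoroethyl chain and is doubly bonded to O5. What has to happen? Two bonds form, C6-C4 and C1-O5, while C6-C1 and C4-O5 each drop to a single bond. The product `O=C1O[C@@H](CC(F)F)[C@@H]1Br` holds a four-membered ring.

What would you expect from the structures alone? The forecaster reasoned that the bromine should draw electron density from the ketene and lower the barrier. It expected the difluoroethyl chain to work against the reaction by weakening O5 as a nucleophile. The forecaster judged that the two effects would roughly cancel. It expected the climb of a plain ketene and aldehyde, with a carbonyl pi bond to break and a twist into an orthogonal approach. The forecaster reasoned that trading two pi bonds for two sigma bonds should favour the reaction. It expected the four-membered ring and the lost carbon-oxygen pi bond to take back part of that gain, and that the net step would still run moderately downhill.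

So how high is the barrier? Start with the convention: energies are given in electronic energy at ωB97M-V/def2-TZVP//B3LYP-D3(BJ)/def2-SVP in the gas phase, unless something else is named, and a barrier is counted from the separated molecules. For this saddle point you get a barrier in electronic energy above the separated molecules at ωB97M-V/def2-TZVP//B3LYP-D3(BJ)/def2-SVP in the gas phase that comes to 20.3 kcal/mol. The blind forecast of 31.0 kcal/mol for the barrier in electronic energy above the separated molecules at ωB97M-V/def2-TZVP//B3LYP-D3(BJ)/def2-SVP in the gas phase came out 10.7 kcal/mol too high. And the step as a whole? The calculation assigns it a reaction energy of -37.1 kcal/mol in electronic energy between the separate, relaxed molecules of the two sides at ωB97M-V/def2-TZVP//B3LYP-D3(BJ)/def2-SVP in the gas phase. The blind forecast of -14.0 kcal/mol for the reaction energy in electronic energy between the separate, relaxed molecules of the two sides at ωB97M-V/def2-TZVP//B3LYP-D3(BJ)/def2-SVP in the gas phase came out 23.1 kcal/mol too high.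

Now stay at the same saddle point and change the kind of energy. Include zero-point energy and you get a barrier in electronic energy with zero-point energy above the separated molecules at ωB97M-V/def2-TZVP//B3LYP-D3(BJ)/def2-SVP in the gas phase that comes to 22.0 kcal/mol. The enthalpy of activation is the difference in enthalpy between the transition state and the separated molecules. For this step you find a barrier in enthalpy above the separated molecules at ωB97M-V/def2-TZVP//B3LYP-D3(BJ)/def2-SVP in the gas phase that comes to 21.3 kcal/mol. What does free energy give? The harmonic treatment brings you to a barrier in free energy (harmonic, 1 atm) above the separated molecules at ωB97M-V/def2-TZVP//B3LYP-D3(BJ)/def2-SVP in the gas phase that comes to 34.1 kcal/mol. Treat the low modes after Grimme and you reach a barrier in free energy (low modes after Grimme, 1 atm) above the separated molecules at ωB97M-V/def2-TZVP//B3LYP-D3(BJ)/def2-SVP in the gas phase that comes to 35.2 kcal/mol. Now change the standard state: the harmonic treatment gives a barrier in free energy (harmonic, 1 M) above the separated molecules at ωB97M-V/def2-TZVP//B3LYP-D3(BJ)/def2-SVP in the gas phase that comes to 32.2 kcal/mol. The Grimme treatment gives a barrier in free energy (low modes after Grimme, 1 M) above the separated molecules at ωB97M-V/def2-TZVP//B3LYP-D3(BJ)/def2-SVP in the gas phase that comes to 33.3 kcal/mol.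

Finally, keep the geometries and change the level. With the saddle point and the minima on both sides kept as optimised at B3LYP-D3(BJ)/def2-SVP, the barrier in electronic energy above the separated molecules in the gas phase comes to 14.7 kcal/mol at B3LYP-D3(BJ)/def2-SVP, 13.0 kcal/mol at B3LYP-D3(BJ)/6-31G(d), 13.0 kcal/mol at PBE0-D3(BJ)/def2-SVP, 21.6 kcal/mol at ωB97X-D/def2-TZVP and 20.3 kcal/mol at ωB97M-V/def2-TZVP. How far does each level sit from the one used for the geometries? Set against B3LYP-D3(BJ)/def2-SVP, B3LYP-D3(BJ)/6-31G(d)//B3LYP-D3(BJ)/def2-SVP lowers the barrier, counted from the separated molecules, by 1.8 kcal/mol, both in electronic energy in the gas phase. Next, set against B3LYP-D3(BJ)/def2-SVP, PBE0-D3(BJ)/def2-SVP//B3LYP-D3(BJ)/def2-SVP lowers the barrier, counted from the separated molecules, by 1.7 kcal/mol, both in electronic energy in the gas phase. And finally, set against B3LYP-D3(BJ)/def2-SVP, ωB97X-D/def2-TZVP//B3LYP-D3(BJ)/def2-SVP raises the barrier, counted from the separated molecules, by 6.9 kcal/mol, both in electronic energy in the gas phase.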